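A: The forecaster could see the structures, the bonds that change, the level and the medium; it could see no number of the calculation. What it had in front of it was this: `C[C:6](N[CH:8]=[O:3])=[CH2:9]>>C[C@:6]12N[C@H:8]1[O:3][CH2:9]2`.

B: Read it for me from the reactant. What hangs on what?

A: C6 carries the methyl group and the nitrogen, and it is double-bonded to the methylene carbon C9. The nitrogen also carries the formyl carbon C8, which is double-bonded to O3.

B: And what has to change?

A: Two bonds form, C6-C8 and C9-O3, while C6-C9 and C8-O3 each drop to a single bond. The drawn product has a three-membered ring of C6, the nitrogen and C8, fused along C6-C8 to a four-membered ring of C6, C8, O3 and C9.

B: What did the forecaster make of that?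

A: The forecaster reasoned that two small rings and the loss of the amide conjugation would place the product high above the reactant. It concluded that the transition state should therefore be late and look like the product, with both forming bonds fairly short.

B: And the height of the climb?

A: The forecaster reasoned that a four-membered addition of an alkene to a carbonyl should be a forbidden pericyclic process. It expected the barrier to reflect that and the rings being built in.

B: Start with the geometry. What comes out for the new bonds?

A: The path has a single stage. Its saddle point has C6-C8 measuring 1.73 Å at the transition state. The forecast of 1.95 Å for C6-C8 is 0.22 Å longer than the calculated value.

B: The other new bond?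

A: The opposite side of the ring has C9-O3 measuring 1.97 Å. On that contact, the forecast of 2.05 Å for C9-O3 is 0.08 Å longer than the calculated value and counts as a hit.

B: Where do these two bonds end up?

A: The optimised product has C6-C8 measuring 1.47 Å at the product end of the path and C9-O3 measuring 1.45 Å.

B: How far have the bonds come at the saddle point?

A: The bond orders are of Wiberg's kind, in the IAO basis and the charges are IAO charges, at B3LYP-D3(BJ)/def2-SVP. The forming bonds show C6-C8 with a bond order of 0.54 at the transition state and C9-O3 with a bond order of 0.46. The other two sides of the ring stand at C6-C9 with a bond order of 1.22 and C8-O3 with a bond order of 1.31. C6-C8 has covered 56% of the way to its product bond order, and C9-O3 has covered 46% of the way to its product bond order. On average the two forming bonds stand at 51% of their change in bond order. The computed structure also has a synchronicity of 0.90 at the transition state. For the look of the saddle point, the blind forecast that the transition state would be late does not hold: the transition state is central.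

B: What do the charges do between the reactant and the saddle point?

A: The methylene carbon C9 has a charge of -0.35 e on C9 at the reactant end of the path, next to a charge of -0.08 e on C9 at the transition state. C6 has a charge of 0.11 e on C6 at the reactant end of the path, next to a charge of -0.02 e on C6 at the transition state. The carbonyl pair has a charge of -0.44 e on O3 at the reactant end of the path, next to a charge of -0.50 e on O3 at the transition state, and a charge of 0.31 e on C8 at the reactant end of the path, next to a charge of 0.30 e on C8 at the transition state.

B: Now the energies. On what footing do they stand?

A: What follows is electronic energy at ωB97M-V/def2-TZVP on geometries from B3LYP-D3(BJ)/def2-SVP in the gas phase wherever nothing else is named, with each barrier counted from the minimum at the reactant end of the path. The step as a whole comes with a reaction energy of 50.7 kcal/mol in electronic energy between the minima at the two ends of the path at ωB97M-V/def2-TZVP//B3LYP-D3(BJ)/def2-SVP in the gas phase.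

B: And the barrier?

A: In the calculation, on the geometries optimised at B3LYP-D3(BJ)/def2-SVP, the saddle point's and those of the minima on both sides, the barrier in electronic energy above the minimum at the reactant end of the path in the gas phase comes to 99.8 kcal/mol at B3LYP-D3(BJ)/def2-SVP, 97.8 kcal/mol at M06-2X/def2-TZVP and 95.8 kcal/mol at ωB97M-V/def2-TZVP. The blind forecast of 62.0 kcal/mol for the barrier in electronic energy above the minimum at the reactant end of the path at ωB97M-V/def2-TZVP//B3LYP-D3(BJ)/def2-SVP in the gas phase lies 33.8 kcal/mol under the calculated value.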